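`C[C@H:8]1[C:3](C2OCCO2)=[CH:6][CH2:5][S:9]1(=O)=O`

Note for later: start with the drawing. The reactant ring has five members: S9, C5, C6, C3 and C8. S9 carries two oxygens and is bonded to both C5 and C8. C8 bears a methyl group and is a stereocentre as drawn. C5 is a plain methylene. Next to C8 stands C3, which bears a dioxolane ring and shares the ring double bond with C6. So the two carbons on sulfur differ: one carries a methyl group and has the dioxolane-bearing carbon as its neighbour, and the other carries only hydrogens.

The whole step as drawn: `C[C@H:8]1[C:3](C2OCCO2)=[CH:6][CH2:5][S:9]1(=O)=O>>C/[CH:8]=[C:3](/C1OCCO1)[CH:6]=[CH2:5].O=[S:9]=O`.

As drawn, from left to right, this step is a cheletropic loss of sulfur dioxide from a 3-sulfolene to a diene.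

Reading across the two sides, C8-S9 breaks and C5-S9 breaks, so S9 leaves with its two oxygens as a separate molecule. C3-C6 drops to a single bond. C8-C3 rises to a double bond, and C6-C5 rises to a double bond. The methyl group stays on C8 and the dioxolane ring stays on C3, an inner carbon of the new chain C8, C3, C6, C5.

The saddle point and the minima on both sides were optimised at B3LYP-D3(BJ)/def2-SVP, the geometry's own level. Every other level in these notes is a single point on those geometries. Open questions: how high is the saddle point at each level, what does the reaction energy come to, and how far does each barrier sit from the one at the geometry's own level?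

The level is B3LYP-D3(BJ)/def2-SVP in the gas phase and the energies are given in electronic energy, unless something else is named; a barrier is counted from the reactant at its lowest located minimum.

The starting figure for this step is a barrier of 20.6 kcal/mol in electronic energy above the reactant at its lowest located minimum at B3LYP-D3(BJ)/def2-SVP in the gas phase. Beside it stands a reaction energy in electronic energy between the separate, relaxed molecules of the two sides at B3LYP-D3(BJ)/def2-SVP in the gas phase that comes to 11.6 kcal/mol.

Now the basis sets, one after another. What does a second basis set make of the same saddle point? The calculation finds a barrier of 27.0 kcal/mol in electronic energy above the reactant at its lowest located minimum at B3LYP-D3(BJ)/def2-TZVP//B3LYP-D3(BJ)/def2-SVP in the gas phase. For the two sides there is a reaction energy in electronic energy between the separate, relaxed molecules of the two sides at B3LYP-D3(BJ)/def2-TZVP//B3LYP-D3(BJ)/def2-SVP in the gas phase that comes to 15.0 kcal/mol. Set against B3LYP-D3(BJ)/def2-SVP, B3LYP-D3(BJ)/def2-TZVP//B3LYP-D3(BJ)/def2-SVP raises the barrier, counted from the reactant at its lowest located minimum, by 6.4 kcal/mol, both in electronic energy in the gas phase.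

And the next level in line: what comes out for these structures? Here the step has a barrier of 24.4 kcal/mol in electronic energy above the reactant at its lowest located minimum at B3LYP/6-31G(d)//B3LYP-D3(BJ)/def2-SVP in the gas phase. With the same minima comes a reaction energy in electronic energy between the separate, relaxed molecules of the two sides at B3LYP/6-31G(d)//B3LYP-D3(BJ)/def2-SVP in the gas phase that comes to 6.1 kcal/mol. Set against B3LYP-D3(BJ)/def2-SVP, B3LYP/6-31G(d)//B3LYP-D3(BJ)/def2-SVP raises the barrier, counted from the reactant at its lowest located minimum, by 3.8 kcal/mol, both in electronic energy in the gas phase.

Last, a change of functional. How high is the saddle point with that swap? The step carries a barrier of 28.8 kcal/mol in electronic energy above the reactant at its lowest located minimum at PBE0-D3(BJ)/def2-SVP//B3LYP-D3(BJ)/def2-SVP in the gas phase. Next to it stands a reaction energy in electronic energy between the separate, relaxed molecules of the two sides at PBE0-D3(BJ)/def2-SVP//B3LYP-D3(BJ)/def2-SVP in the gas phase that comes to 22.9 kcal/mol. Set against B3LYP-D3(BJ)/def2-SVP, PBE0-D3(BJ)/def2-SVP//B3LYP-D3(BJ)/def2-SVP raises the barrier, counted from the reactant at its lowest located minimum, by 8.2 kcal/mol, both in electronic energy in the gas phase. Outside that comparison, ωB97M-V/def2-TZVP, which benchmarks usually find more accurate, gives this step a barrier of 36.7 kcal/mol and a reaction energy of +20.2 kcal/mol on the same geometries.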